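`C[c:2]1[n:10][cH:3][cH:7][n:4][n:6]1.CC(C)/[CH:1]=[CH:9]/C>>CC(C)[C@@H:1]1[C@@:2]2(C)[N:10]=[CH:3][C@H:7]([N:4]=[N:6]2)[C@H:9]1C`

`C[c:2]1[n:10][cH:3][cH:7][n:4][n:6]1.C/[CH:9]=[CH:1]/C=O>>C[C@@:2]12[N:10]=[CH:3][C@@H:7]([N:4]=[N:6]1)[C@H:9](C)[C@H:1]2C=O`

One class holds both reactions shown: taken from left to right as drawn, either one is a Diels-Alder reaction of an azine with an alkene or allene.

The isopropyl member and the formyl member share their azine: a six-membered ring of three nitrogen atoms and three carbon atoms that carries one methyl group. Around this ring the atoms run C2, N10, C3, C7, N4, N6, and the methyl group stands on C2. The second molecule on each left-hand side is an alkene with the double bond C1-C9, a methyl group on C9 and the varied group on C1. Each right-hand side is one molecule, a bicycle in which C2 and C7 are joined through N10 and C3, through N6 and N4, and through C1 and C9. Two bonds form, C2-C1 and C7-C9, and C1-C9 drops to a single bond. Among the bonds of the azine ring, C2-N6, C2-N10, N4-C7 and C3-C7 drop to single bonds, and N6-N4 and N10-C3 rise to double bonds. The one group that changes is the group on C1: an isopropyl group in the isopropyl member, a formyl group in the formyl member. On both sides it stands directly on C1, an atom whose bonds change: on the left-hand side at one end of the double bond C1-C9, on the right-hand side on the atom that carries the new bond C2-C1.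

One definition serves both members: right-hand side less left-hand side, taken between the separate, relaxed molecules of the two sides; the four reaction energies are electronic energies, computed at B3LYP-D3(BJ)/def2-SVP; reaction energies are ranked with their signs, the more negative being the lower, and not ranked at 1.0 kcal/mol or less apart; in the solvent model no structure is relaxed again: reactants and products stand as optimised in the gas phase.

In the gas phase, -12.7 kcal/mol is computed as the reaction energy of the isopropyl member, -8.1 kcal/mol as that of the formyl member: the isopropyl member is lower in reaction energy by 4.6 kcal/mol.

For the reaction energy in a conductor-like polarizable continuum model of toluene the calculation returns -12.2 kcal/mol for the isopropyl member and -6.9 kcal/mol for the formyl member: a difference of 5.3 kcal/mol, and the isopropyl member lies lower.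

The difference, the formyl member's reaction energy less the isopropyl member's, is itself a reaction energy: that of a formal exchange, the formyl member's reaction run forwards and the isopropyl member's run backwards.

The isopropyl member's reaction energy shifts by +0.5 kcal/mol between the gas phase and the conductor-like model of toluene; the formyl member's shifts by +1.2 kcal/mol; the difference between the two changes by 0.7 kcal/mol, from +4.6 kcal/mol to +5.3 kcal/mol.

For 319 counted pairs from 277 reactions of the class, the median sizes are 0.9 kcal/mol for the shift of a reaction energy and 0.4 kcal/mol for the change of a difference; in eight pairs out of ten the change stays at 0.7 kcal/mol or less; for the 233 pairs that can be ranked in the gas phase, the ranking in the conductor-like model of toluene is the same in 217, reversed in none and too close to call in 16; this pair is one of the pairs counted for the class.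

If a pair is a new one of this class, take the difference in the conductor-like model of toluene to be its value in the gas phase: within 0.7 kcal/mol of that value eight times out of ten; of the 233 ranked pairs the ranking survives in 217; for a single reaction energy the median shift is 0.9 kcal/mol: at least twice a difference's 0.4 kcal/mol; what is measured is the change of medium, not the error of the continuum model.

For this pair the rule is off by 0.7 kcal/mol, a miss within the 0.7 kcal/mol that covers eight pairs in ten; in the gas phase as in the conductor-like model of toluene, the lower reaction energy belongs to the isopropyl member.

How often such an estimate holds was counted on some computed cases of the class; for further cases it may hold less often.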